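As drawn, `N#Cc1cccc(C2=CCC2)c1` and `CC(C)(C)OC1=CCC1` differ in one group, and that group stands on a carbon of the double bond in a four-membered carbon ring. The labelled step of the 3-cyanophenyl member is `N#Cc1cccc([C:7]2=[CH:9][CH2:3][CH2:2]2)c1>>N#Cc1cccc([C:7]([CH:9]=[CH2:3])=[CH2:2])c1`; the labels carry over to the tert-butoxy member. C3-C2 breaks and the ring opens. C3-C9 rises to a double bond, C7-C2 rises to a double bond, and C9-C7 drops to a single bond. In the products, `[CH2:3]=[CH:9][C:7](=[CH2:2])c1cccc(C#N)c1` and `[CH2:3]=[CH:9][C:7](=[CH2:2])OC(C)(C)C`, C7 bears the group and a methylene end, C2, while C9 bears the other methylene end, C3. The varied group sits on C7. This atom carries neither end of the breaking bond; it is bonded to C2, one end of C3-C2, and to C9. The tert-butoxy group joins C7 through its oxygen, and the 3-cyanophenyl ring joins C7 through a ring carbon, with the cyano group at the meta position.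

From these structures the forecaster reasoned that the group on C7 would act on the barrier only indirectly. It reasoned that the tert-butoxy group would push lone-pair density into the C9-C7 double bond and stabilize the reactant. The forecaster expected part of that stabilization to be forfeited at the transition state, where that double bond would be loosened. It thought that the 3-cyanophenyl ring would conjugate with the reactant alkene and would also stabilize the delocalized transition state through its pi system. The forecaster concluded that the 3-cyanophenyl member would have the lower barrier and that its gap to the other member would be a definite figure.

The level is ωB97M-V/def2-TZVP//B3LYP-D3(BJ)/def2-SVP in the gas phase and the energies are given in electronic energy, unless something else is named; a barrier is counted from the reactant at its lowest located minimum. The blind forecast that the 3-cyanophenyl member would have the lower barrier holds: the barrier in electronic energy above the reactant at its lowest located minimum at ωB97M-V/def2-TZVP//B3LYP-D3(BJ)/def2-SVP in the gas phase for the tert-butoxy member, 39.3 kcal/mol, is higher than that for the 3-cyanophenyl member, 37.1 kcal/mol. On the size of the effect, the blind forecast of 1.5 kcal/mol for the gap by which the 3-cyanophenyl member would lie below the other, both barriers taken in electronic energy above the reactant at its lowest located minimum at ωB97M-V/def2-TZVP//B3LYP-D3(BJ)/def2-SVP in the gas phase, came out 0.7 kcal/mol too small, which counts as a hit.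

In the calculation, the barrier in electronic energy above the reactant at its lowest located minimum at ωB97M-V/def2-TZVP//B3LYP-D3(BJ)/def2-SVP in the gas phase of the tert-butoxy member lies 2.2 kcal/mol above that of the 3-cyanophenyl member. Beside that figure, the barrier in electronic energy above the reactant at its lowest located minimum at B3LYP-D3(BJ)/def2-SVP in the gas phase for the 3-cyanophenyl member, 35.4 kcal/mol, is lower than that for the tert-butoxy member, 36.9 kcal/mol. At the end of the step, the reaction energy in electronic energy between the separate, relaxed molecules of the two sides at ωB97M-V/def2-TZVP//B3LYP-D3(BJ)/def2-SVP in the gas phase for the 3-cyanophenyl member, -4.8 kcal/mol, and that for the tert-butoxy member, -4.1 kcal/mol, are about the same.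

Now the transition state of each member. Bond orders are Wiberg bond orders in the IAO basis and charges are IAO charges, at B3LYP-D3(BJ)/def2-SVP. The transition state is central in both members. The bond to ask about now is C3-C2, the one that breaks, then the charges on its ends. The two members are about the same in the share of its change in bond order that C3-C2 has made and the charge on C3, all at the transition state. At C2, the other end of the breaking bond, the charge on C2 at the transition state of the tert-butoxy member, -0.30 e, is more negative than that at the transition state of the 3-cyanophenyl member, -0.26 e.

Does the charge on C2 go along with the barrier in this pair?

In this pair the lower barrier in electronic energy above the reactant at its lowest located minimum at ωB97M-V/def2-TZVP//B3LYP-D3(BJ)/def2-SVP in the gas phase goes with the less negative charge on C2 at the transition state.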